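Start with the groups next to the metal, and your question of how steep this climb is will answer itself step by step: `CC(=O)c1ccc(N2C(=O)/C(=C\c3cccc[c:3]3[Br:4])N=C2C)cc1.[Cu:1]<-1(<-[n]2ccccc2-c2cccc[n]21)[N:2]1CCCC1=O>>[Cu:1]<-1(<-[n]2c(cccc2)-c2cccc[n]12)([Br:4])([c:3]1ccccc1/C=C1\C(N(C(C)=N1)c1ccc(C(C)=O)cc1)=O)[N:2]1C(=O)CCC1`. The ligands of Cu1 at the start include bipyridine and a deprotonated pyrrolidinone. The aryl ring carries Br4 on C3, and the neighbouring ring carbon holds an alkene link to a five-membered imidazolone ring with an acetylphenyl group on its nitrogen. A neural network potential named OrbMol v2 yielded both energies and geometries. The two drawn molecules form a single complex at the start. At the start the aryl halide lies beside the complex and is not bound to Cu1, so the barrier holds its whole approach. In the drawing Cu1-C3 and Cu1-Br4 form, and C3-Br4 breaks. The step is the cleavage of an aryl-halogen bond at a neutral copper complex, an oxidative addition. All three points were computed with paired spins, as a singlet.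

The forecaster was given the drawing, the kind of step, the method and a note on the starting form, but no number. The forecaster reasoned that copper resists reaching the trivalent state, and it looked for an uphill step with a substantial barrier. It took the anionic amidate at N2 as the main donor pushing charge into the breaking bond, though its carbonyl softened it and the bipyridine accepted charge back, leaving the metal only fairly reducing. It read the aryl bromide as moderately activated, with the alkene joined to the electron-poor imidazolone drawing down the antibonding level of C3-Br4, while the same group crowded C3. It also weighed gas-phase attraction in the start, which had to be given up on the climb and added to the barrier. It pictured the end as a crowded five-coordinate copper species with a firm Cu1-C3 bond and a weak Cu1-Br4 bond, lying above the start with a modest way back. From that uphill balance it placed the saddle point late, with Cu1-C3 almost formed in a concerted insertion.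

OrbMol v2 approximates ωB97M-V/def2-TZVPD; a small network trained at that level on similar steps corrected its electronic energies. Zero-point energy is left out of the electronic energies. Counting starts at the starting minimum, with gas-phase electronic energy, save where noted. The computation gives a climb of 27.8 kcal/mol in electronic energy to the saddle point. The start is one located arrangement of the partners, in one conformer, which need not be the lowest. On the barrier in electronic energy the forecaster gave 27.0 kcal/mol, which is 0.8 kcal/mol too low. The step ends 22.8 kcal/mol above its start in electronic energy. The guess for end minus start in electronic energy, 11.0 kcal/mol, lay 11.8 kcal/mol too low. The profile also holds a return barrier of 5.0 kcal/mol in electronic energy. The correction enters the electronic energy only, and the thermal terms are the potential's own. The free energy side reads 25.0 kcal/mol as the free energy of activation at 298 K and one atmosphere (low modes after Grimme), and the free energy of the step at 298 K comes to 19.2 kcal/mol.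

Now turn to the atoms around the metal. At the transition state Cu1-C3 is 2.05 Å, in the second minimum 1.90 Å. The guess for Cu1-C3 in the transition state, 2.00 Å, turned out 0.05 Å too short. C3-Br4 goes from 1.90 Å in the first minimum to 2.26 Å in the transition structure and to 2.86 Å in the second minimum. The forecast of 2.25 Å for C3-Br4 at the transition state proved 0.01 Å too short. Cu1-Br4 runs from 2.36 Å in the transition structure to 2.30 Å in the second minimum. Cu1-N2 is 1.96 Å at the transition state and 1.90 Å in the second minimum. The angle C3-Cu1-Br4 moves from 61° at the transition state to 85° in the second minimum, and the angle N2-Cu1-C3 is 95° in the transition state and 86° in the second minimum. Just this step of the cycle was computed. At the end of this step one nitrogen of the chelating ligand is held only loosely by copper.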